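Which bonds change when this alkene splits into two smaller alkenes, and what margin do I keep on its barrier?

The reaction as drawn is `C[C:1](=[CH2:6])[CH2:7][CH2:5][CH3:9]>>C[C:1]([CH3:6])=[CH2:7].[CH2:9]=[CH2:5]`. A class here gathers steps in which the same bonds change; in this step a carbon-hydrogen bond forms, a carbon-carbon bond breaks, a carbon-hydrogen bond breaks, two carbon-carbon single bonds become double bonds and a carbon-carbon double bond becomes a single bond; its fellow members are steps that start from one molecule, from two public data sets, recomputed here. Membership goes by the changing bonds and by which of them share an atom, not by what else the molecule bears; the largest member has 10 non-hydrogen atoms.

Start with what sits at the reacting atoms. The reactant is a six-carbon alkene with a methyl branch. C1 carries that methyl group, a double bond to the methylene end C6 and a single bond to C7. C7 and C5 are unbranched methylene groups joined to each other, and C5 is joined to the methyl group C9, whose hydrogens include H9. Five carbons, C6, C1, C7, C5 and C9, therefore stand in a line, with H9 on the last of them.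

Now the changes. The C9-H9 bond breaks and the C6-H9 bond forms. The C5-C7 bond breaks. C5-C9 rises to a double bond, C1-C7 rises to a double bond, and C6-C1 drops to a single bond. At the saddle point C6, C1, C7, C5, C9 and H9 form a ring of six atoms. Two molecules result: ethene, built from C9 and C5 with their new double bond, and isobutene, in which C7 is a methylene end doubly bonded to C1 and C6 is a methyl group bearing the former H9.

The two barriers are taken from the minimum at the reactant end of the path; one level serves throughout, B3LYP-D3(BJ)/def2-SVP in the gas phase, for geometries and harmonic frequencies too; in this class one molecule passes through the saddle point. The zero-point energy is the vibrational energy left at absolute zero; the saddle point's share less the starting point's is added to the electronic barrier. For this step the calculation gives 55.4 kcal/mol in electronic energy and 51.1 kcal/mol with zero-point energy: its correction is -4.3 kcal/mol. Counted over 41 of the class's steps, the correction has a median of -4.3 kcal/mol; the middle four fifths reach from -5.2 kcal/mol to -3.6 kcal/mol; the step told here lies inside that range. A margin of 0.9 kcal/mol around the electronic barrier less 4.3 kcal/mol took in at least four in five of these steps: keep it for a further step. Applied here the rule yields 51.1 kcal/mol, the calculation 51.1 kcal/mol; that leaves 0.0 kcal/mol, which is inside the margin.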